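The bonds stay the same on both sides of the step: you asked what it costs these rings to turn, and start and end are drawn alike. Take molecule A, `[cH:10]1cccc2[c:6]1[c:2](-[n:1]1[c:9]([O:3]C3(CCC3)C(=O)O)nc3[c:8]1[cH:4]cnc3)[cH:5]cc2C1CC1`, a naphthalene with a cyclopropyl group, joined through N1-C2 to an imidazole fused to a pyridine. Take also molecule B, `[O:17](C(=O)N(CC)CC)[c:16]1[c:20]([c:15]2[cH:18]cccc2cc1)-[c:19]1[c:11]2[n:14]cccc2cc[cH:12]1`, a naphthalene with a diethylcarbamate on its oxygen, joined through C20-C19 to a quinoline. The step, each time, is the passage of two joined aromatic rings through one plane. The axis of molecule A runs from a ring nitrogen to a ring carbon, and that of molecule B runs from carbon to carbon. Behind energies and geometries stands a neural network potential named OrbMol v2. Begin with the drawings, at the atoms flanking each axis. Next to the axis of molecule A, C8 belongs to a fused ring, C9 bears an ether oxygen, C5 bears a hydrogen and C6 belongs to a fused ring. Next to the axis of molecule B, C15 belongs to a fused ring, C16 bears a carbamate oxygen, C12 bears a hydrogen and C11 belongs to a fused ring. Read the labels in pairs: C8 answers to C15, C9 to C16, C5 to C12, C6 to C11. The oxygens O3 and O17 sit on C9 and C16, and the hydrogens H5 and H12 sit on C5 and C12, which gives you the first contacts to look for. On the other edge, H4 and H10 sit on carbons bonded to C8 and C6, whereas H18 sits on a carbon bonded to C15 and N14 is bonded to C11. That edge therefore sets hydrogen against hydrogen in molecule A and hydrogen against ring nitrogen in molecule B. At the saddle point C9 of molecule A faces C5 and C8 faces C6. Going through the plane brings C16 of molecule B past C12 and C15 past C11. Gas-phase electronic energy is meant, measured from the starting form. The first crossing takes a climb of 28.5 kcal/mol to the saddle point for molecule A. A single starting conformer stands behind each barrier. At the start the twist about N1-C2 of molecule A is about 65°, at the saddle point 21°, at the end about 85°. Where C9 of molecule A passes C5, the nearest approach is O3···H5 at 2.09 Å. On the edge where C8 of molecule A faces C6, the closest contact at the saddle point is H4···H10 at 1.71 Å. N1-C2 of molecule A goes from 1.42 Å at the start to 1.45 Å in the transition state and to 1.43 Å at the end. At the start the angle C9-N1-C2 of molecule A is 127°, at the saddle point 122°, at the end 127°. The end of molecule A lies at 0.1 kcal/mol against the start, which counts as level. The potential was built to copy ωB97M-V/def2-TZVPD. The second crossing takes a barrier of 33.9 kcal/mol for molecule B. The twist about C20-C19 of molecule B reads 14° at the saddle, against about 90° at the start and about 70° at the end. Where C16 of molecule B passes C12, the nearest approach is O17···H12 at 2.05 Å. At the saddle point, where C15 of molecule B meets C11, H18···N14 is down to 2.15 Å. C20-C19 of molecule B moves from 1.49 Å through 1.51 Å at the transition state to 1.49 Å. The angle C20-C19-C11 of molecule B is 120° at the start, 129° at the saddle point and 120° at the end. Each molecule has a single computed transition state here, and more may exist. Counted from the start, the final form of molecule B is 1.1 kcal/mol higher, which leaves a return barrier of molecule B of 32.8 kcal/mol. Molecule A passes over a barrier 5.4 kcal/mol lower than that of molecule B. Set that gap beside the drawings again: the axis atoms are unlike, one ring system holds an imidazole and the other a quinoline, and the flanking oxygens lead to a cyclobutane acid and to a carbamate. The molecules differ in more than the groups beside the axis.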